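A: The forecaster could see the structures, the bonds that change and the question asked. It could see no number of the calculation.

B: What is the step?

A: Here it is, as drawn: `CC[C:5]1=[CH:9][CH2:8][S:4](=O)(=O)[C@H:1]1c1ccccc1>>CC/[C:5]([CH:9]=[CH2:8])=[CH:1]\c1ccccc1.O=[S:4]=O`.

A: As drawn, from left to right, this step is a cheletropic loss of sulfur dioxide from a 3-sulfolene to a diene.

B: Read me the reactant, atom by atom.

A: The ring has five atoms: C1, S4, C8, C9 and C5. S4 is bonded to C1 and C8, and it carries two oxygens. C1 bears the phenyl group and a hydrogen. C5 bears the ethyl group, C8 is a methylene end, and C9 joins C8 to C5 through one single and one double bond. The products are the diene `C=C/C(=C/c1ccccc1)CC` and sulfur dioxide, `O=S=O`.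

B: Which bonds go, and what happens to the carbon chain?

A: C8-S4 and C1-S4 break. In the drawing, C9-C5 drops to a single bond, while C5-C1 and C8-C9 each rise to a double bond.

B: What did the forecaster make of the height of the barrier?

A: The forecaster reasoned that the barrier would come from two sigma bonds being disrupted at once. It expected the phenyl group on C1 to lower that barrier. The forecaster guessed a single value on these two thoughts.

B: How should the phenyl group manage that?

A: Stretching C1-S4 should develop a character at C1 that spreads into the phenyl ring. The forecaster concluded that C1-S4 would break ahead of C8-S4.

B: And the other end of the ring?

A: C8 should have no comparable help as a plain methylene. The forecaster thought C8-S4 would lag for that reason.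

B: So C1-S4 would be the longer of the two at the transition state?

A: The forecaster expected exactly that, and it guessed a value for each length.

B: What look would the transition state have, to the forecaster?

A: The forecaster judged its position to be central, because both bonds should be stretched while the diene should be still unformed.

B: Now the calculation, with the energies to begin with.

A: Barriers are counted from the reactant at its lowest located minimum; unless something else is named they are given in electronic energy with zero-point energy, in the gas phase, at ωB97M-V/def2-TZVP//B3LYP-D3(BJ)/def2-SVP. The step as a whole carries a reaction energy of 15.7 kcal/mol in electronic energy with zero-point energy between the separate, relaxed molecules of the two sides at ωB97M-V/def2-TZVP//B3LYP-D3(BJ)/def2-SVP in the gas phase. For the climb the calculation gives a barrier of 30.9 kcal/mol in electronic energy with zero-point energy above the reactant at its lowest located minimum at ωB97M-V/def2-TZVP//B3LYP-D3(BJ)/def2-SVP in the gas phase. The blind forecast of 31.0 kcal/mol for the barrier in electronic energy with zero-point energy above the reactant at its lowest located minimum at ωB97M-V/def2-TZVP//B3LYP-D3(BJ)/def2-SVP in the gas phase came out 0.1 kcal/mol too high, which counts as a hit.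

B: Take the methylene side of the ring now.

A: The path begins with C8-S4 at 1.84 Å at the reactant end of the path and arrives at C8-S4 at 2.32 Å at the transition state. The forecast of 2.27 Å for C8-S4 came out 0.05 Å too short, which counts as a hit.

B: And the side with the phenyl group?

A: The optimised structures have C1-S4 at 1.88 Å at the reactant end of the path and C1-S4 at 2.26 Å at the transition state. The forecast of 2.52 Å for C1-S4 came out 0.26 Å too long. C8-S4 at the transition state, 2.32 Å, is longer than C1-S4, 2.26 Å. The forecast that C1-S4 would be the longer of the two does not hold.

B: Lengths are one measure. What about the bonding itself?

A: Bond orders are Wiberg bond orders in the IAO basis and charges are IAO charges, at B3LYP-D3(BJ)/def2-SVP. The saddle point has a bond order of 0.34 for C8-S4 at the transition state and a bond order of 0.35 for C1-S4. C8-S4 has made 55% of its change in bond order, and C1-S4 has made 53% of its change in bond order. C8-S4 and C1-S4 are about equally far along at the transition state.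

B: Does that hold along the whole path?

A: Along the path C8-S4 and C1-S4 change together. Along the path the bonds change in one stage.

B: And the chain of four carbons at the saddle point?

A: There the calculation shows a bond order of 1.39 for C8-C9 at the transition state, a bond order of 1.28 for C5-C1 and a bond order of 1.48 for C9-C5.

B: What do the charges do at the three atoms that part company?

A: The sulfur starts with 1.89 e on S4 at the reactant end of the path and comes to 1.52 e on S4 at the transition state. The methylene end shows -0.44 e on C8 at the reactant end of the path and then -0.32 e on C8 at the transition state. The end with the phenyl group shows -0.29 e on C1 at the reactant end of the path and then -0.19 e on C1 at the transition state.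

B: Where on the path does the saddle point stand, then?

A: The two breaking bonds have made 54% of their change in bond order on average. The blind forecast that the transition state would be central holds: this is a central transition state.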